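`O=[S@:2]1[O:8][CH2:6][CH:9]=[CH:1][C@@H:4]1c1ncco1>>O=[S:2]=[O:8].c1coc(/[CH:4]=[CH:1]/[CH:9]=[CH2:6])n1`

`COC[C@@H:4]1[CH:1]=[CH:9][CH2:6][O:8][S@:2]1=O>>COC/[CH:4]=[CH:1]/[CH:9]=[CH2:6].O=[S:2]=[O:8]`

The two reactions drawn here belong to one class: read from left to right, each is a retro-hetero-Diels-Alder loss of sulfur dioxide from a sultine to a diene.

The single change between the two structures is the group on C4: the oxazol-2-yl member carries an oxazole ring there, joined through the carbon between the oxygen and nitrogen of that ring, and the methoxymethyl member carries a methylene carbon bearing a methoxy group. Each reactant is a six-membered ring of S2, O8, C6, C9, C1 and C4, with a further oxygen doubly bonded to S2 and a double bond between C1 and C9. In both reactions two ring bonds break, C4-S2 and C6-O8, and no bond forms between atoms that were apart. C4-C1 and C9-C6 each rise to a double bond, C1-C9 drops to a single bond, and O8-S2 rises to a double bond. The changed group stands directly on C4, one end of the breaking C4-S2 bond, and stays there. Each reaction gives sulfur dioxide, made up of S2, O8 and the further oxygen, and an open-chain diene running C4, C1, C9, C6, with the group at the C4 end and a methylene at the C6 end.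

The numbers compared are electronic energies at B3LYP-D3(BJ)/def2-SVP; both media are asked on one set of geometries, optimised in the gas phase; gaps of 1.0 kcal/mol or less are left uncalled; for either member a barrier is the height above the reactant at its lowest located minimum.

The oxazol-2-yl member's barrier stands at 15.6 kcal/mol and the methoxymethyl member's at 20.7 kcal/mol in the gas phase; the gap is 5.1 kcal/mol, and the lower barrier is the oxazol-2-yl member's.

In a conductor-like polarizable continuum model of toluene one finds a barrier of 16.0 kcal/mol for the oxazol-2-yl member and of 20.6 kcal/mol for the methoxymethyl member; the gap is 4.6 kcal/mol, and the lower barrier is the oxazol-2-yl member's.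

With the change of medium the oxazol-2-yl member's barrier moves by +0.4 kcal/mol and the methoxymethyl member's by -0.1 kcal/mol; the methoxymethyl member's barrier less the oxazol-2-yl member's makes a gap of +5.1 kcal/mol before the change and of +4.6 kcal/mol after, a move of 0.5 kcal/mol.

With 240 pairs of 221 reactions of this class counted, 0.3 kcal/mol is the median size of a barrier's move and 0.2 kcal/mol that of a gap's; eight of ten gaps move by 0.4 kcal/mol or less; the order that is called in the gas phase, in 117 pairs, stands in the conductor-like model of toluene in 112, is turned round in none and is too close to call in 5; the count holds this pair too.

With a further pair of the class in view, the gap in the gas phase stands for the gap in the conductor-like model of toluene, give or take 0.4 kcal/mol in eight cases of ten; a barrier by itself moves by 0.3 kcal/mol in the median, more than a gap (0.2 kcal/mol) but less than twice as far; the 0.4 kcal/mol comes from the spread of the gaps' moves and holds nothing of the error of the continuum model.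

For this pair the gap's move is 0.5 kcal/mol: beyond the 0.4 kcal/mol of eight in ten; and the order stands: the lower barrier is the oxazol-2-yl member's in the gas phase and in the conductor-like model of toluene.

How often such an estimate holds was counted on some computed cases of the class; for further cases it may hold less often.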